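The reaction `O[C:9]([OH:7])=[CH:4][CH:6](O)O>>O[C:9](=[O:7])[CH:4]=[C:6](O)O.[H][H]` releases dihydrogen from a single molecule, `OC(O)=CC(O)O`. How high is the barrier, and what is the reaction energy? The convention for the answer is this: barriers are counted from the reactant as the data set optimised it on its own; unless something else is named they are given in electronic energy, in the gas phase, at B3LYP-D3/TZVP. The energies are the RGD1 data set's own, at B3LYP-D3/TZVP; the set assigned the saddle point to this reaction with a trained classifier and reports no path followed from it at a DFT level; bond orders and charges are ours, at B3LYP-D3(BJ)/def2-SVP on the data set's geometries.

The solution begins with the drawn structures. In the reactant, H7 sits on the hydroxyl oxygen O7, which is bonded to C9. C9 is double-bonded to C4, and C4 is single-bonded to C6. C6 carries H6 and two hydroxyl groups. In the products, H6 and H7 are bonded to each other as a separate molecule. Hence H7-H6 forms, while C6-H6 breaks and O7-H7 breaks. The heavy-atom chain is redrawn between the two pictures: C9-O7 rises to a double bond, C9-C4 drops to a single bond, and C6-C4 rises to a double bond. The reacting atoms O7, C9, C4, C6, H6 and H7 close a ring of six atoms at the transition state.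

Which question comes next is how costly such a ring is. The forecaster reasoned that H6 would leave like a hydride from a carbon bearing two hydroxyl groups. It reasoned that H7 would leave like a proton from an acidic hydroxyl group, and that this pairing should ease the loss of dihydrogen. The forecaster thought that a closed-shell loss of dihydrogen would still carry a high intrinsic cost, since the new bond between the hydrogens should be well formed before the two old bonds are released. The two hydrogens were expected to stand close to each other at the saddle point, though longer apart than in the hydrogen molecule, and the bond from oxygen to hydrogen was expected to be clearly stretched.

For the height of the saddle point the calculation gives a 48.2 kcal/mol barrier in electronic energy at B3LYP-D3/TZVP in the gas phase (above the reactant as the data set optimised it on its own). On this quantity, the blind forecast of 48.0 kcal/mol for the barrier in electronic energy at B3LYP-D3/TZVP in the gas phase (above the reactant as the data set optimised it on its own) came out 0.2 kcal/mol too low, which counts as a hit.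

The geometry of the ring is the next question. The calculation places H7-H6 at 0.97 Å and C6-H6 at 1.63 Å and O7-H7 at 1.28 Å at the transition state. On the contact between the two hydrogens, the forecast of 1.05 Å for H7-H6 came out 0.08 Å too long, which counts as a hit. On the bond from oxygen, the forecast of 1.30 Å for O7-H7 came out 0.02 Å too long, which counts as a hit.

How far each bond has changed requires a definition: by bond order is meant the Wiberg bond order in the IAO basis, by charge the IAO charge, at B3LYP-D3(BJ)/def2-SVP on the data set's geometries. The three bonds to hydrogen show an H7-H6 bond order of 0.45 at the transition state, a C6-H6 bond order of 0.34 and an O7-H7 bond order of 0.39. As shares of the whole change, H7-H6 stands at 45% of its change in bond order, and O7-H7 stands at 50% of its change in bond order. For the bond from carbon, C6-H6 stands at 63% of its change in bond order. The guess that the new bond would be well formed before the old bonds are released did not hold, since C6-H6 is further along than H7-H6 in bond order. On the two bonds of H7: O7-H7 and H7-H6 are about equally far along at the transition state. Averaged over the set, the three forming and breaking bonds have made 53% of their change in bond order on average at the transition state, and this is a central transition state.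

What of the heavy-atom chain in the same picture? The calculation finds a C6-C4 bond order of 1.22 at the transition state, a C9-C4 bond order of 1.39 and a C9-O7 bond order of 1.35.

Do the two hydrogens differ in charge? The calculation puts -0.15 e on H6 and 0.21 e on H7. Their former partners carry 0.46 e on C6 and -0.47 e on O7.

There remains the balance between the two sides. The calculation gives a reaction energy of -6.0 kcal/mol in electronic energy at B3LYP-D3/TZVP in the gas phase (between the molecules of the two sides, each as the data set optimised it on its own). For the back reaction, the addition of dihydrogen to `O=C(O)C=C(O)O`, it gives a 54.2 kcal/mol reverse barrier in electronic energy at B3LYP-D3/TZVP in the gas phase (above the separate products, each as the data set optimised it on its own).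

The answer: a barrier of 48.2 kcal/mol in electronic energy at B3LYP-D3/TZVP in the gas phase (above the reactant as the data set optimised it on its own); a reaction energy of -6.0 kcal/mol in electronic energy at B3LYP-D3/TZVP in the gas phase (between the molecules of the two sides, each as the data set optimised it on its own).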